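As drawn, `C/[C:4](C(=O)C(F)(F)F)=[S+:3]\[O-:6].C[C:7]#[C:9]CO>>C[C@:4]1(C(=O)C(F)(F)F)[S:3][O:6][C:7](C)=[C:9]1CO`, C4 carries a methyl group and a trifluoroacetyl group and is double-bonded to S3, and S3 carries O6, with a formal positive charge on S3 and a formal negative charge on O6. In the other molecule, C7 and C9 are joined by a triple bond; C7 carries a methyl group and C9 a hydroxymethyl group. The step drawn here, read from left to right, is a 1,3-dipolar cycloaddition of a sulfine (a thiocarbonyl oxide) to an alkyne. This sulfine has two forms, and this step starts from the one with the larger group on carbon across from the oxygen; its barrier and reaction energy count from that form alone. Of the two reactants, partner A is `C/[C:4](=[S+:3]\[O-:6])C(=O)C(F)(F)F`, which bears S3, C4 and O6, and partner B is `C[C:7]#[C:9]CO`, which bears C7 and C9.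

C4-C9 and O6-C7 are the two new bonds, and they close a five-membered ring of C4, S3, O6, C7 and C9. C4-S3 drops to a single bond, and C9-C7 drops to a double bond. Does the path pass through an intermediate? How far has each new bond come at the transition state, and what does it cost to get there?

The path has a single stage, with a single imaginary frequency of 399i cm-1 at its saddle point. Charges are IAO charges and bond orders are Wiberg bond orders in the IAO basis, at B3LYP-D3(BJ)/def2-SVP. The optimised structure has 2.19 Å for C4-C9 and 2.16 Å for O6-C7 at the transition state. The product end of the path has a C4-C9 distance of 1.52 Å at the product end of the path and an O6-C7 distance of 1.36 Å. The same structure has a C4-C9 bond order of 0.35 at the transition state and an O6-C7 bond order of 0.29. The bonds already present in the partners stand at a C4-S3 bond order of 1.22, a C9-C7 bond order of 2.36 and an S3-O6 bond order of 1.18. Where does this place the structure between reactant and product? On average the two forming bonds stand at 31% of their change in bond order, and the transition state is early.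

How high is the barrier of the step? The level is ωB97M-V/def2-TZVP//B3LYP-D3(BJ)/def2-SVP in the gas phase, the energies are given in free energy (harmonic, 1 M) and a barrier is counted from the separated molecules, unless something else is named. For this step the calculation gives a barrier of 38.1 kcal/mol in free energy (harmonic, 1 M) above the separated molecules at ωB97M-V/def2-TZVP//B3LYP-D3(BJ)/def2-SVP in the gas phase. What does it take, in electronic energy, to bend each partner into shape? The electronic distortion energy of partner A at B3LYP-D3(BJ)/def2-SVP in the gas phase, 16.7 kcal/mol, is larger than that of partner B, 12.2 kcal/mol. The balance of the electronic terms is simple to state: the 16.7 kcal/mol of electronic energy to distort partner A, the 12.2 kcal/mol of electronic energy to distort partner B and the electronic interaction energy of -15.5 kcal/mol between them add up to the barrier of 13.4 kcal/mol in electronic energy above the separated molecules at B3LYP-D3(BJ)/def2-SVP in the gas phase.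

Which pairing of frontier orbitals lies closer, and so which partner is the likelier giver of electrons? The gap from the HOMO of partner A to the LUMO of partner B at B3LYP-D3(BJ)/def2-SVP, 8.4 eV, is larger than the gap from the HOMO of partner B to the LUMO of partner A at B3LYP-D3(BJ)/def2-SVP, 3.1 eV. Where does the step end? The calculation places it at a reaction energy of -35.8 kcal/mol in free energy (harmonic, 1 M) between the separate, relaxed molecules of the two sides at ωB97M-V/def2-TZVP//B3LYP-D3(BJ)/def2-SVP in the gas phase.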